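How high is the barrier when a carboxylate held on rhodium strips a hydrogen from an aryl ring? The step is drawn here: `[Rh+2:1]<-1<-2<-3<-4(<-[c]5(C)[c]4(C)[c]1(C)[c-]2(C)[c]35C)([O:5]C(=[O:6])C(C)(C)C)<-[n:4]1c(sc(c2c1n(nc2C)C(C)(C)C)=S)-c1cccc[cH:3]1>>[Rh+2:1]<-1<-2<-3<-4<-5([c:3]6ccccc6-c6[n:4]5c5c(c(=S)s6)c(nn5C(C)(C)C)C)(<-[O:5]=C([OH:6])C(C)(C)C)<-[c-]5(C)[c]1([c]4(C)[c]3(C)[c]25C)C`

What happens here is a carbon-hydrogen cleavage at rhodium in which a bound carboxylate takes the hydrogen. An arrow shows a ligand atom that lends electrons to the metal, and arrows from neighbouring carbons stand together for one side-on hold. The ligands on Rh1 at the start include pentamethylcyclopentadienyl and pivalate, and N4 of a fused heterocycle bearing a thione and a tert-butyl group also sits on the metal, with the aryl ring that carries C3 attached to the carbon next to N4. The neural network potential OrbMol v2 gave both geometries and energies. By the drawing, Rh1-C3 and H3-O6 form, and C3-H3 breaks. The system is a cation with one charge, treated without a counterion. This is a single step of the cycle, from a complex taken as already formed. The start is the form with one arm of the carboxylate free, and the cost of reaching it from the chelate is not counted.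

The forecaster, who had a note on the starting form, the drawing and the kind of step and no number, read the metal as a cationic half-sandwich rhodium centre, with the electron-rich ring a good host for an arene and N4 holding the aryl group near it. Pivalate was judged a fairly strong internal base that stayed on the metal through O5 while O6 swung toward H3, its tert-butyl group having little direct effect on the changing bonds. The saddle point was pictured as a concerted six-membered arrangement, with the bond from Rh1 to C3 largely formed and H3 shared between C3 and O6. Opening a chelate or giving up a close arene contact was counted as part of the barrier, and the crowding from the fused heterocycle, its resistance to coplanarity with the aryl ring and the modest donor strength of N4 pushed the estimate toward the upper end of the usual range for such steps. The product was seen as a five-membered metallacycle carrying neutral pivalic acid through O5, with O6-H3 probably hydrogen-bonded nearby. A strong metal-aryl bond was thought to offset the lost carboxylate hold, while ring strain and the weaker acid ligand left the step slightly uphill. At the saddle point the new bond to C3 was placed only slightly beyond its final length, and C3-H3 was taken as substantially stretched.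

OrbMol v2 aims to copy ωB97M-V/def2-TZVPD; a small network taught at this level on similar steps corrected its electronic energies. Zero-point energy is missing from the electronic energies, while a hydrogen moves in this step. Counting starts at the starting minimum, in gas-phase electronic energy. The computation finds a barrier that comes to 6.2 kcal/mol. The path was traced from a single starting conformer. Counted from the start, the final form is 13.6 kcal/mol lower, and it faces a return barrier of 19.8 kcal/mol.

The forecast can now be set against these figures. The guess of 17.0 kcal/mol for the barrier was 10.8 kcal/mol too high. The guess for the end minus the start, 4.0 kcal/mol, ended up 17.6 kcal/mol too high.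

The ring through Rh1, O5, the carboxyl carbon, O6, H3 and C3 is six-membered. The angle C3-H3-O6 measures 162° at the top of the barrier. The angle O5-Rh1-C3 measures 96° at the top of the barrier. The angle N4-Rh1-C3 goes from 76° at the top of the barrier to 78° in the final form. Rh1-O5 moves from 2.06 Å through 2.11 Å at the top of the barrier to 2.18 Å. Rh1-N4 comes to 2.24 Å at the top of the barrier, against 2.28 Å in the starting form and 2.24 Å in the final form. At the top of the barrier H3-O6 is 1.35 Å, in the final form 0.98 Å. Rh1-C3 goes from 2.71 Å in the starting form to 2.22 Å at the top of the barrier and to 2.02 Å in the final form. On Rh1-C3 in the transition state the forecaster offered 2.18 Å, which is 0.04 Å too short. In the starting form C3-H3 is 1.09 Å, at the top of the barrier 1.30 Å. The guess for C3-H3 at the transition state, 1.35 Å, was 0.05 Å too long.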